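`C1CO[B:9]([CH2:6][CH:5]=[CH2:7])O1.[CH2:3]=[O:2]`

Bonds to make and break: C7-C3 and B9-O2 are the new ones, C6-B9 is the one lost, and all three can be read off this drawing: `C1CO[B:9]([CH2:6][CH:5]=[CH2:7])O1.[CH2:3]=[O:2]>>C1CO[B:9]([O:2][CH2:3][CH2:7][CH:5]=[CH2:6])O1`.

The step drawn here, read from left to right, is an allylboration of an aldehyde.

Left side, two molecules. The boron compound `[CH2:7]=[CH:5][CH2:6][B:9]1OCCO1` has B9 in a five-membered ring, where two oxygens link it to a two-carbon bridge. The third bond of B9 goes to C6, a methylene carbon. The allyl chain runs on from C6 through C5, which bears one hydrogen, to the terminal methylene C7, joined to C5 by the double bond. The partner `[CH2:3]=[O:2]` is formaldehyde: C3 double-bonded to O2, with two hydrogens on C3 and no other group. Right side, one molecule, `[CH2:6]=[CH:5][CH2:7][CH2:3][O:2][B:9]1OCCO1`. B9 sits in the same five-membered ring, and its third partner is now O2. O2 carries a four-carbon chain, running C3, C7, C5, C6 and ending in a terminal methylene. The new carbon-carbon bond sits at the allyl end opposite C6. C7-C5 drops to a single bond, C5-C6 rises to a double bond, and O2-C3 drops to a single bond.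

Both levels are run on one set of geometries, from B3LYP-D3(BJ)/def2-SVP; the comparison is of electronic energies in the gas phase; a reaction energy is the difference between the separate, relaxed molecules of the two sides.

At B3LYP-D3(BJ)/def2-SVP this step's reaction energy is -49.0 kcal/mol; at B3LYP-D3(BJ)/def2-TZVP it is -43.8 kcal/mol; the shift is +5.2 kcal/mol.

In this class, with 98 steps counted, the median shift is +6.1 kcal/mol and eight of ten fall between +5.1 kcal/mol and +6.9 kcal/mol; among those counted, this step lies inside that span.

With a further step of this class in hand, the class's rule gives its reaction energy at B3LYP-D3(BJ)/def2-TZVP as the one at B3LYP-D3(BJ)/def2-SVP plus 6.1 kcal/mol, with a margin of 1.0 kcal/mol, as far as that span reaches from the median; such a margin covers the move from one level to the other and says nothing of the error left at the second.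

This step by the rule: -49.0 kcal/mol plus 6.1 kcal/mol comes to -42.9 kcal/mol, where B3LYP-D3(BJ)/def2-TZVP gives -43.8 kcal/mol; the difference, 0.9 kcal/mol, is inside the margin.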